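`COC(OC)[CH2:3][C:4]Cl`

One group separates the two structures. C3 carries a dimethoxymethyl group in one member and a methyl group in the other, and nothing else differs. The dimethoxymethyl member is drawn as `COC(OC)[CH2:3][C:4]Cl>>COC(OC)/[CH:3]=[CH:4]\Cl`, which takes `COC(C[C]Cl)OC` to `COC(/C=C\Cl)OC`. The methyl member takes `CC[C]Cl` to `C/C=C\Cl`.

Where does that group sit relative to the reacting atoms? H3 leaves C3 for C4, the carbon that bears the chlorine. H3-C4 forms, H3-C3 breaks, and C3-C4 rises to a double bond. The varied group stands directly on C3, an atom that loses a bond. Three things are open: how high the barrier stands in each member, how H3 is placed between C3 and C4 at the transition state, and where the step ends.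

What does the change at C3 do to the barrier? The setting, unless another is named: electronic energy, ωB97M-V/def2-TZVP//B3LYP-D3(BJ)/def2-SVP, the gas phase, with a barrier measured from the reactant at its lowest located minimum. In the calculation, from the dimethoxymethyl member to the methyl member the barrier in electronic energy above the reactant at its lowest located minimum at ωB97M-V/def2-TZVP//B3LYP-D3(BJ)/def2-SVP in the gas phase goes down by 3.6 kcal/mol, from 11.5 kcal/mol to 7.9 kcal/mol.

How is the hydrogen placed at the saddle point? The group sits on C3. The bond to ask about next is H3-C3, then H3-C4. H3-C4 at the transition state of the dimethoxymethyl member, 1.33 Å, and H3-C3, 1.30 Å, are about the same. Turning to the methyl group on C3, H3-C3 at the transition state of the methyl member, 1.29 Å, is shorter than H3-C4, 1.35 Å.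

How do the two saddle points compare once bond orders join the distances? Bond orders are Wiberg bond orders in the IAO basis, at B3LYP-D3(BJ)/def2-SVP. Side by side, the two members are about the same in the H3-C4 distance, the H3-C3 distance, the mean share of their change in bond order that the two forming and breaking bonds have made and the synchronicity, all at the transition state. And where on the path does each saddle point stand? Here the transition state is central in both members.

Where does the step end? Each member arrives at a product with a C3-C4 double bond and the former H3 on C4. Computed from the two ends of the path, the reaction energy in electronic energy between the reactant and the product, each at its lowest located minimum at ωB97M-V/def2-TZVP//B3LYP-D3(BJ)/def2-SVP in the gas phase for the methyl member, -59.2 kcal/mol, is lower than that for the dimethoxymethyl member, -57.4 kcal/mol.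

How do the two barriers stand at the level that supplied the geometries? On that footing, the barrier in electronic energy above the reactant at its lowest located minimum at B3LYP-D3(BJ)/def2-SVP in the gas phase for the dimethoxymethyl member, 11.8 kcal/mol, is higher than that for the methyl member, 8.5 kcal/mol.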